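`[H]/N=[C:5]1\[N:1]=[C:7](C)C[CH:6]1C`

C5 carries the exocyclic imine nitrogen with its hydrogen, and it is bonded to N1 and C6 in the ring. C6 bears a methyl group and a hydrogen. C7, on the other side of N1, bears a methyl group and a double bond to N1. A methylene carbon links C6 and C7, which completes a five-membered ring. The step as drawn is `[H]/N=[C:5]1\[N:1]=[C:7](C)C[CH:6]1C>>C[C:7]1([N:1]=[C:5]=N)C[CH:6]1C`. C6-C5 breaks and C6-C7 forms, so the ring shrinks to three carbons: C6, C7 and the methylene carbon. C5-N1 rises to a double bond and C7-N1 drops to a single bond, which leaves C5 between two nitrogens with a double bond to each.

The forecaster reasoned that trading a five-membered ring with its amidine for a three-membered ring and a carbodiimide would put the product well above the reactant. It expected this to push the transition state late, close to the geometry of the product. The forecaster argued that a concerted shift of this kind would be forbidden. It expected C6-C5 to stretch a long way and to be essentially gone before C6 closes onto C7. The path should then run through one transition state in two recognisable stages. The forecaster reasoned that breaking a carbon-carbon single bond would be only partly repaid by the incipient new bond. It expected building the three-membered ring to add to that cost, which would make the barrier high.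

To follow the path in numbers, note that unless something else is named, an energy here is an electronic energy at B3LYP-D3(BJ)/def2-SVP in the gas phase, and a barrier is counted from the minimum at the reactant end of the path. By bond order is meant the Wiberg bond order in the IAO basis, by charge the IAO charge. Look at C6-C7 and C6-C5: at 1% of the stretch of the path in which the bonds change the electronic energy at B3LYP-D3(BJ)/def2-SVP in the gas phase is 51.8 kcal/mol above the minimum at the reactant end of the path, with C6-C7 at 2.14 Å (bond order 0.05), C6-C5 at 1.64 Å (0.90).

Where does the transition state lie? The transition state lies at 51% of the stretch of the path in which the bonds change. The blind forecast that the transition state would be late does not hold: judged by how far the bond changes have come, the transition state is central. The climb to that point comes out as an 86.1 kcal/mol barrier in electronic energy above the minimum at the reactant end of the path at B3LYP-D3(BJ)/def2-SVP in the gas phase. Beside it stands an 85.4 kcal/mol barrier in electronic energy above the minimum at the reactant end of the path at ωB97M-V/def2-TZVP//B3LYP-D3(BJ)/def2-SVP in the gas phase. On the height, the blind forecast of 58.0 kcal/mol for the barrier in electronic energy above the minimum at the reactant end of the path at B3LYP-D3(BJ)/def2-SVP in the gas phase came out 28.1 kcal/mol too low.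

How do the two carbon bonds run along the stretch? C6-C5 reaches half of its change at 46% of the stretch of the path in which the bonds change, and C6-C7 reaches half of its change at 53% of that stretch. As to the sequence, the blind forecast that C6-C5 would change before C6-C7 along the path has the numbers leaning in its favour: they put C6-C5 ahead, though not by enough on every measure for a firm call. The forecast that the path would run in two stages does not hold: the path runs in one stage.

Now take C6-C7 and C6-C5 once more: at 95% of the stretch of the path in which the bonds change the electronic energy at B3LYP-D3(BJ)/def2-SVP in the gas phase is 64.7 kcal/mol above the minimum at the reactant end of the path, with C6-C7 at 1.65 Å (bond order 0.84), C6-C5 at 2.27 Å (0.05). The point at 95% of that stretch is not the path's end: its energy stands 36.1 kcal/mol above the minimum at the product end of the path. The calculation gives a reaction energy in electronic energy between the minima at the two ends of the path at B3LYP-D3(BJ)/def2-SVP in the gas phase that comes to 28.6 kcal/mol.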